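Bonds to sort out in `COC(=O)C[N+:4](=[CH2:3])[O-:9].C1[CH:6]=[CH:5]1>>COC(=O)C[N:4]1[CH2:3][C@@H:6]2C[C@@H:5]2[O:9]1`: C3-C6 and O9-C5 are the two new ones, C3-N4 drops to a single bond, and C6-C5 drops to a single bond. Nothing in the drawn structures breaks outright. N4-O9 is drawn as a single bond on both sides, so I give it no word of change here.

The structures, one at a time. The first molecule is the nitrone `COC(=O)C[N+:4](=[CH2:3])[O-:9]`, with C3 as a bare methylene end double-bonded to N4. N4 has a positive formal charge and O9, bonded only to N4, has a negative one. The second molecule is cyclopropene, `C1[CH:6]=[CH:5]1`: a ring of three carbons, with C5 and C6 as the two alkene carbons and an unlabelled methylene as the third ring member. The product is `COC(=O)C[N:4]1[CH2:3][C@@H:6]2C[C@@H:5]2[O:9]1`, with no formal charges left anywhere.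

As drawn, from left to right, this step is a 1,3-dipolar cycloaddition of a nitrone to an alkene.

Now the account of the step, atom by atom. C3 carries two hydrogens and no other group, before and behind the step alike. N4 carries the only substituent on the nitrone: a methylene bearing the methyl ester group, which puts the ester carbonyl carbon two bonds away from N4. That methylene and the ester group look the same on both sides of the arrow. O9 carries nothing beyond N4 in the nitrone and ends up bonded to N4 and C5.

On the alkene side, C5 and C6 each bear one hydrogen, and both are bonded to the same ring methylene. As drawn, the two carbons carry identical groups, so the labels only tell which carbon takes which end of the nitrone: C6 goes to C3, and C5 goes to O9.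

In the product, N4, C3, C6, C5 and O9 make a ring of five atoms as drawn. The ring of three carbons is still there, sharing C5-C6 with the new ring. N4 is now a neutral nitrogen with three single bonds, to C3, O9 and the ester-bearing methylene.

At the saddle point, the reacting atoms form a ring of five atoms, and the calculation has the exo form. How far along the path does that saddle point lie?

At B3LYP-D3(BJ)/def2-SVP in the gas phase: electronic energies, counted from the complex of the two partners; a bond's progress is the share made of its change in Wiberg bond order between the path's two ends. The barrier comes to 5.0 kcal/mol, the reaction energy to -52.0 kcal/mol. The saddle point has C3-C6 at 2.33 Å (bond order 0.27) and O9-C5 at 2.25 Å (bond order 0.24). There the two forming bonds have come 24% of their way on the mean; in its class, 415 steps computed alike, the median is 39% and eight of ten lie between 30% and 42%: this step lies under the lower end of that span. Of these steps the half with a reaction energy of -20.9 kcal/mol or under has its saddle points at a median of 37%, the other half at 41%: in this class the bonds have come less far at the saddle points of the more downhill steps; this step is of the more downhill half. From class to class: of the 87 classes computed alike, the third whose median reaction energies are the most downhill (-107.9 kcal/mol to -31.5 kcal/mol) has its classes' saddle points at a median of 27%, the middle third 39%, the third at the uphill end (-9.5 kcal/mol to +39.7 kcal/mol) 51%; this step's class, at -20.9 kcal/mol, is of the middle third; for related steps textbooks know this direction, the more downhill the earlier the saddle point, as the Hammond postulate. A next step of this step's class has 9 points to allow for around the class's median: eight of ten or more of its steps keep within that; less far the more downhill that next step is.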